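The bonds to make and break can be read straight off `CC(=O)OC[S@:7]([CH2:4][CH:6]=[CH2:9])=[O:5]>>CC(=O)OC[S:7][O:5][CH2:9][CH:6]=[CH2:4]`: C9-O5 forms at the terminal methylene of the allyl chain, and C4-S7 breaks at the methylene end that starts out on sulfur. The starting material is a sulfoxide, the kind of compound a bench chemist handles as a stable building block. S7 carries O5 as a double bond, the allyl chain through C4, and an acetoxymethyl group on its other side, and it is drawn with a defined configuration. The allyl chain runs from C4 through C6 to C9, and these three carbons bear nothing but hydrogen apart from their bonds in the chain. At the transition state, the reacting atoms S7, O5, C9, C6 and C4 form a ring of five atoms. Along the chain, C9-C6 drops to a single bond and C6-C4 rises to a double bond, while S7-O5 drops to a single bond. The product is a sulfenate ester: S7 now bears just O5 and the acetoxymethyl group, O5 bears the allyl chain, and C4 is the new bare methylene end of the alkene.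

This reaction's class has a card (a summary in numbers, counted over reactions of one class), which rests on 32 reactions of our own computing; each is, as drawn, a [2,3]-sigmatropic rearrangement of an allylic sulfoxide or selenoxide (the Mislow-Evans type); without exception they start from allyl methyl sulfoxide, an allyl methyl sulfoxide with a group on the middle carbon, an (E) group on the far end carbon or two methyl groups on the far end carbon of the allyl part, or a sulfoxide with an unsubstituted allyl group and a carbon group other than methyl on sulfur; they have 6 to 11 non-hydrogen atoms in all. Electronic energies throughout, at ωB97M-V/def2-TZVP//B3LYP-D3(BJ)/def2-SVP in the gas phase; barriers are measured from the minimum at the reactant end of the path. From 23.8 kcal/mol to 28.6 kcal/mol run the middle eight tenths of the card's barriers; the median of all is 25.6 kcal/mol. How far the median of the others carries as an estimate, the members show: left out in turn and given it, they are missed by 1.6 kcal/mol on the mean; for 75% of them it lies within two kcal/mol. The other members' median gives this reaction 25.6 kcal/mol. The barrier that the calculation finds for this reaction is 25.0 kcal/mol. Held against the range that eight in ten of the card's barriers fill, this barrier lies inside it. The estimate stands 0.6 kcal/mol too high, which is smaller than the 1.6 kcal/mol that the card errs by on the mean. At the saddle point, C9-O5 measures 2.02 Å to 2.12 Å in eight of ten of the card's reactions, 2.07 Å by the card's estimate and 2.11 Å in the calculation; C4-S7 measures 2.42 Å to 2.54 Å in eight of ten of the card's reactions, 2.49 Å by the card's estimate and 2.46 Å in the calculation.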